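Which bonds change in the step `C[Si:6](C)(C)[C:1](c1cc(F)cc(F)c1)=[O:7]>>C[Si:6](C)(C)[O:7][C:1]c1cc(F)cc(F)c1`, how high is its barrier, and what is to be allowed for on a next step of its class? On the carbonyl carbon C1 of `C[Si:6](C)(C)[C:1](=[O:7])c1cc(F)cc(F)c1` sit a trimethylsilyl group, bonded through Si6, and a difluorophenyl ring, and O7 is the carbonyl oxygen, double-bonded to C1. The two fluorine atoms stand meta to the ring carbon that bears C1, and the two ortho positions carry hydrogen. As drawn, from left to right, this step is a 1,2-shift of silicon from carbon to oxygen in an acylsilane.

The reactant is one neutral molecule, and no atom in it bears a formal charge. Si6 has four bonds, three to methyl carbons and one to C1. O7 has a single neighbour, C1. Si6 and O7 are both attached to C1 and have no bond to each other. No second molecule stands on either side of the arrow, and the product is an isomer of the reactant.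

The Si6-O7 bond forms. The Si6-C1 bond breaks. The C1-O7 bond drops to a single bond. The product `C[Si:6](C)(C)[O:7][C:1]c1cc(F)cc(F)c1` has a new silicon-oxygen bond: O7 now bears Si6 and C1, Si6 bears O7 in place of C1, and C1 is divalent, with O7 and a ring carbon as its two neighbours and no hydrogen. The three methyl groups on Si6 take no part in the bond changes. The ring, its two fluorine atoms and the bond from C1 to the ring are unchanged in the drawn structures.

Geometries from B3LYP-D3(BJ)/def2-SVP; on them electronic energies in the gas phase, barriers from the reactant at its lowest located minimum. This step's barrier is 36.1 kcal/mol at B3LYP-D3(BJ)/def2-SVP and 32.6 kcal/mol at B3LYP-D3(BJ)/def2-TZVP: it moves by -3.5 kcal/mol. The class's own record, 41 steps computed alike: a median move of -3.6 kcal/mol, eight of ten from -3.9 kcal/mol to -3.2 kcal/mol: this step lies inside that span. In eight of ten or more of these steps the class's median, added to the barrier at B3LYP-D3(BJ)/def2-SVP, gave the barrier at B3LYP-D3(BJ)/def2-TZVP to within 0.4 kcal/mol: on a next step of the class computed alike allow for that much. This step's own sum, 32.5 kcal/mol, misses its barrier at B3LYP-D3(BJ)/def2-TZVP by 0.1 kcal/mol: within the allowance; taken as it is, the barrier at B3LYP-D3(BJ)/def2-SVP misses that at B3LYP-D3(BJ)/def2-TZVP by 3.5 kcal/mol; this step is itself among the 41 steps counted.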